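Look at the first reaction, `C[C@H:11]([CH:14]=O)[C@@H:7](C)[NH2:9]>>C/[CH:11]=[CH:7]\C.O=[CH:14][NH2:9]`. Four atoms carry labels here, and you can trace all four along one chain of the reactant. C14 is the carbon of the aldehyde group: it has its oxygen, its hydrogen and a single bond to C11. C11 is a stereocentre that carries a methyl group, a hydrogen, the aldehyde group and C7. C7 is the neighbouring stereocentre, with a methyl group, a hydrogen and the amino group. N9 is the nitrogen of that amino group. So the reactant is an amino aldehyde, with the amino group on one carbon and the aldehyde group on the next.

Now trace the nitrogen. N9-C14 forms, joining the amino nitrogen to the aldehyde carbon. C11-C14 breaks, and the aldehyde carbon leaves the chain. C7-N9 breaks, and the nitrogen leaves its old carbon. C7-C11 rises to a double bond. The reacting atoms C7, C11, C14 and N9 form a ring of four atoms at the transition state.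

What is there at the end that was not there at the start? The drawing gives an alkene with its methyl groups cis across the new double bond, and formamide. C7 and C11 began as stereocentres and end as the two doubly bonded carbons of the alkene. In formamide, C14 keeps its oxygen and now bears N9 in the place of C11. Every bond to hydrogen in this reactant stays put. The aldehyde hydrogen stays on C14, the hydrogens of the amino group stay on N9, and the hydrogens on C7, C11 and the methyl groups stay on their carbons.

Now the second reaction, `[H]/N=[C:6](/[O:13][CH:5](C)[OH:8])[CH:10]=C>>C[CH:5]=[O:8].N=[C:6]=[O:13].C=[CH2:10]`. Five atoms carry labels here. C6 is the imine carbon: it has a double bond to the imine nitrogen, a single bond to O13 and a single bond to C10. C10 is the inner carbon of a vinyl group, joined to C6 and double-bonded to a methylene end. O13 is the oxygen that links C6 to C5. C5 is a hemiacetal carbon: it carries a methyl group, a hydrogen, O13 and O8. O8 is the oxygen of the hydroxyl group, and H8 is the hydrogen on that oxygen.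

Walk around the labels. C10-H8 forms, and the hydroxyl hydrogen ends on the vinyl carbon. O8-H8 breaks. C5-O13 breaks. C6-C10 breaks. C5-O8 rises to a double bond, and C6-O13 rises to a double bond. The reacting atoms H8, O8, C5, O13, C6 and C10 form a ring of six atoms at the transition state. At the end you find acetaldehyde, with C5 and O8 as its carbonyl group; isocyanic acid, with C6 between its nitrogen and O13; and ethene, in which C10 has taken up H8.

Lay the two drawings side by side. Two bonds break in the first reaction and three in the second, and one bond forms in each. Each reaction breaks one carbon-carbon bond and one bond from carbon to a heteroatom, and each turns a single bond into a double bond. In the first reaction a nitrogen changes its carbon partner; in the second reaction the imine nitrogen stays on its carbon, and the oxygens and a hydrogen take part.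

Read as a pair, one or more of the bonds that form or break in the second reaction end at a hydrogen atom, in the first reaction none does; both start from one molecule and end as more than one; the two are paired because their electronic barriers lie within 5.0 kcal/mol, their heavy atoms within three, they share no molecule and are not of one class. Back in the drawing of the hemiacetal, H8 sits on O8 at the start and on C10 at the end. The level is ωB97M-V/def2-TZVP on geometries from B3LYP-D3(BJ)/def2-SVP in the gas phase throughout; each barrier is counted from the minimum at the reactant end of the path. A frequency calculation at B3LYP-D3(BJ)/def2-SVP gives the zero-point and thermal terms; the temperature is 298.15 K. The first reaction's barrier in kcal/mol: electronic energy 60.7; with zero-point energy 59.1; enthalpy 58.8; free energy (harmonic, 1 atm) 59.5; free energy (low modes after Grimme, 1 M) 59.4. The second reaction's barrier in kcal/mol: electronic energy 61.0; with zero-point energy 55.2; enthalpy 55.3; free energy (harmonic, 1 atm) 55.3; free energy (low modes after Grimme, 1 M) 55.0. Moving the standard state from 1 atm to 1 M leaves both free-energy barriers as they are: in each reaction one species goes in and one saddle point comes out. What is left of the last step once the standard state is set aside, -0.1 in the first reaction and -0.3 kcal/mol in the second, is the low modes' treatment after Grimme. In electronic energy the two barriers lie within 1.0 kcal/mol of each other; in free energy (low modes after Grimme, 1 M) the first reaction's is the higher by 4.4 kcal/mol. Zero-point energy gives +4.2, the step to enthalpy -0.4, the step to free energy +0.7 and the last step +0.2 kcal/mol to the first reaction's barrier less the second's: in sum +4.7 kcal/mol, from -0.3 kcal/mol in electronic energy to +4.4 kcal/mol in free energy (low modes after Grimme, 1 M); a plus raises the first reaction's barrier against the second's. No other step moves the gap as far as zero-point energy does; in 81 of every 100 pairs of this kind (a hydrogen at the changing bonds in one reaction alone; both from one molecule to more than one) chosen as this one is, computed alike, in which one step leads at all, the same step leads. With zero-point energy the second reaction's barrier changes by -5.8 and the first reaction's by -1.6 kcal/mol: the lower step is the second reaction's. O8-H8 is the hydroxyl bond of the hemiacetal as drawn, with O8 joined to C5, the carbon that also carries O13 and the methyl group. Before anything changes the first reaction has eleven bonds to hydrogen as drawn, the second nine. The first reaction has eleven modes above 2,500 cm-1 in the reactant and eleven at the saddle point; the second has nine and eight; in both the first count equals the number of bonds to hydrogen atoms; O8-H8, the one bond to hydrogen that breaks in the second reaction, stands beside one such mode that is missing at its saddle point; the first reaction has no bond to hydrogen that breaks and keeps every such mode. The modes above 2,500 cm-1 move the first reaction's barrier by +0.2 and the second's by -5.4 kcal/mol: the second reaction's part is the lower; all other modes together move the first's by -1.8 and the second's by -0.4 kcal/mol. As in 82 of 100 pairs of this kind, the reaction with a hydrogen among the atoms whose bonds form or break has the lower zero-point step; this share is counted over all pairs of the kind, and asks only which zero-point step is the lower. Stretches of bonds to hydrogen make up the modes above 2,500 cm-1; the second reaction's saddle point has one such stretch fewer than the reactant, that of the bond to hydrogen that breaks, and that stretch's zero-point energy comes off the barrier; the modes above 2,500 cm-1 put 5.6 kcal/mol between the two zero-point steps, and all other modes together close 1.4 kcal/mol of that gap again.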